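In `CC(C)/[CH:8]=[S+:2]/[O-:9].COC[C:1](C)=[CH2:3]>>COC[C@:1]1(C)[C@H:8](C(C)C)[S:2][O:9][CH2:3]1` two bonds have to form, C8-C1 and O9-C3. C8-S2 drops to a single bond, and C1-C3 drops to a single bond. The link between S2 and O9 is drawn single on both sides.

As drawn, from left to right, this step is a 1,3-dipolar cycloaddition of a sulfine (a thiocarbonyl oxide) to an alkene.

What does the sulfine bring? In `CC(C)/[CH:8]=[S+:2]/[O-:9]` three atoms stand in a row: C8, S2 and O9. C8 carries one hydrogen and an isopropyl group and is double-bonded to S2. S2 bears a formal positive charge and has no substituent of its own. O9 is a terminal oxygen with a formal negative charge.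

What does the alkene bring? In `COC[C:1](C)=[CH2:3]` C1 is double-bonded to C3. C3 is a terminal methylene carbon with two hydrogens. C1 carries a methyl group and a methoxymethyl group, and no hydrogen. The ether oxygen of that group stands one carbon away from C1 and takes no part in the bond changes.

Which end meets which? As drawn, the carbon end of the sulfine, C8, joins the substituted alkene carbon, C1. The oxygen end, O9, joins the methylene carbon, C3. Both carbons of the new carbon-carbon bond carry branches: the isopropyl group on C8, the methyl and methoxymethyl groups on C1.

What is new in the product? `COC[C@:1]1(C)[C@H:8](C(C)C)[S:2][O:9][CH2:3]1` holds a five-membered ring of C1, C8, S2, O9 and C3, with sulfur and oxygen adjacent. The formal charges are gone, and S2 is a neutral sulfur with two single bonds. C1 is now a quaternary carbon. C1 and C8 are stereocentres, each drawn with a defined configuration.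

Both barriers are electronic energies in the gas phase, counted from the separated molecules, on geometries from B3LYP-D3(BJ)/def2-SVP. -12.2 kcal/mol: by so much this step's barrier moves from B3LYP/def2-SVP, 21.6 kcal/mol, to B3LYP-D3(BJ)/def2-SVP, 9.4 kcal/mol. That move has a median of -10.3 kcal/mol in its class (423 steps computed alike) and runs from -12.4 kcal/mol to -8.1 kcal/mol in eight of ten: this step lies inside that span. Add the class's median to a barrier at B3LYP/def2-SVP: in eight of ten or more of these steps the sum lay within 2.2 kcal/mol of the barrier at B3LYP-D3(BJ)/def2-SVP; on a next step of the class allow for as much. This step's own sum, 11.3 kcal/mol, misses its barrier at B3LYP-D3(BJ)/def2-SVP by 1.9 kcal/mol: within the allowance. A basis as small as def2-SVP describes oxidised sulfur poorly. With the geometries unchanged, a better level, ωB97M-V/def2-TZVP, gives this step a barrier of 21.8 kcal/mol.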